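`FC(F)(F)O[C@H:3]([CH:2]=[CH2:7])[O:9][C:1]#[N:5]`

A: N5-C7 forms and O9-C3 breaks. That turns `FC(F)(F)O[C@H:3]([CH:2]=[CH2:7])[O:9][C:1]#[N:5]` into `FC(F)(F)O/[CH:3]=[CH:2]\[CH2:7][N:5]=[C:1]=[O:9]`.

B: Which atoms sit between those two bonds?

A: O9 is bonded to C1, and C1 carries N5. On the other side C3 is bonded to C2, and C2 to the terminal C7. As drawn, C3-C2 rises to a double bond while C2-C7 drops to a single bond. C1-O9 rises to a double bond, and the triple bond N5-C1 becomes a double bond in the isocyanate group. The trifluoromethoxy group stays on C3 throughout.

B: And the shape at the saddle point?

A: There the reacting atoms form a ring of six atoms. The saddle point and the minima on both sides were optimised at B3LYP-D3(BJ)/def2-SVP; every other level is a single point on those geometries.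

B: Then two things are open. How high is the barrier at the geometry's own level, and what do the other levels make of this same saddle point? State your convention before any energy.

A: Gladly: what follows is electronic energy at B3LYP-D3(BJ)/def2-SVP in the gas phase wherever nothing else is named, with each barrier counted from the reactant at its lowest located minimum. For the climb the calculation finds a barrier of 14.5 kcal/mol in electronic energy above the reactant at its lowest located minimum at B3LYP-D3(BJ)/def2-SVP in the gas phase.

B: Keep the method and change the basis set.

A: That single point yields a barrier of 12.4 kcal/mol in electronic energy above the reactant at its lowest located minimum at B3LYP-D3(BJ)/def2-TZVP//B3LYP-D3(BJ)/def2-SVP in the gas phase.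

B: Now the next method with that basis set.

A: Here the result is a barrier of 21.7 kcal/mol in electronic energy above the reactant at its lowest located minimum at M06-2X/def2-TZVP//B3LYP-D3(BJ)/def2-SVP in the gas phase.

B: And the remaining one?

A: It comes out as a barrier of 20.9 kcal/mol in electronic energy above the reactant at its lowest located minimum at ωB97X-D/def2-SVP//B3LYP-D3(BJ)/def2-SVP in the gas phase.

B: What about the energy of the reaction itself?

A: At the geometry's own level the computed value is a reaction energy of -30.1 kcal/mol in electronic energy between the separate, relaxed molecules of the two sides at B3LYP-D3(BJ)/def2-SVP in the gas phase.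

B: Now the shifts of the barrier, in the same order of levels.

A: Set against B3LYP-D3(BJ)/def2-SVP, B3LYP-D3(BJ)/def2-TZVP//B3LYP-D3(BJ)/def2-SVP lowers the barrier, counted from the reactant at its lowest located minimum, by 2.1 kcal/mol, both in electronic energy in the gas phase.

B: Next.

A: Set against B3LYP-D3(BJ)/def2-SVP, M06-2X/def2-TZVP//B3LYP-D3(BJ)/def2-SVP raises the barrier, counted from the reactant at its lowest located minimum, by 7.2 kcal/mol, both in electronic energy in the gas phase.

B: And the final level?

A: Set against B3LYP-D3(BJ)/def2-SVP, ωB97X-D/def2-SVP//B3LYP-D3(BJ)/def2-SVP raises the barrier, counted from the reactant at its lowest located minimum, by 6.5 kcal/mol, both in electronic energy in the gas phase.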